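`c1ccc([C:9]#[N+:1][CH2-:6])cc1.c1coc(C[C:2]#[CH:5])n1`

Which groups sit on the reacting atoms? In the first molecule, C9 bears a phenyl group, N1 next to it carries the formal positive charge, and C6 at the far end is a methylene with the formal negative charge. In the second molecule, C5 is the terminal alkyne carbon and C2, the internal one, bears a methylene linked to an oxazole ring.

What do the structures do with each other? The step as drawn is `c1ccc([C:9]#[N+:1][CH2-:6])cc1.c1coc(C[C:2]#[CH:5])n1>>c1ccc([C:9]2=[N:1][CH2:6][CH:5]=[C:2]2Cc2ncco2)cc1`. The step drawn here, read from left to right, is a 1,3-dipolar cycloaddition of a nitrile ylide to an alkyne. Two bonds form, C9-C2 and C6-C5. The product holds a five-membered ring with one nitrogen.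

What might one guess before any calculation? From the structures one would expect a low barrier, since the dipole should lie high in energy. The forecaster thought that a weakly inductive heteroaryl methylene would keep the barrier from the very lowest values. The forecaster reasoned that a dipole with separated charges and a weak alkyne pi bond would turn into two new sigma bonds and a conjugated ring. A strongly negative reaction energy should result.

How high is the barrier, then? For this question, energies are given in electronic energy at ωB97M-V/def2-TZVP//B3LYP-D3(BJ)/def2-SVP in the gas phase and a barrier is counted from the separated molecules, unless something else is named. The calculation arrives at a barrier of 5.4 kcal/mol in electronic energy above the separated molecules at ωB97M-V/def2-TZVP//B3LYP-D3(BJ)/def2-SVP in the gas phase. The blind forecast of 7.5 kcal/mol for the barrier in electronic energy above the separated molecules at ωB97M-V/def2-TZVP//B3LYP-D3(BJ)/def2-SVP in the gas phase lies 2.1 kcal/mol over the calculated value.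

What happens when the kind of energy changes? Zero-point energy is the vibrational energy that a molecule keeps even at absolute zero. With that term included, the saddle point stands at a barrier of 6.2 kcal/mol in electronic energy with zero-point energy above the separated molecules at ωB97M-V/def2-TZVP//B3LYP-D3(BJ)/def2-SVP in the gas phase. Enthalpy brings a barrier of 5.9 kcal/mol in enthalpy above the separated molecules at ωB97M-V/def2-TZVP//B3LYP-D3(BJ)/def2-SVP in the gas phase. The next kind gives a barrier of 19.6 kcal/mol in free energy (harmonic, 1 atm) above the separated molecules at ωB97M-V/def2-TZVP//B3LYP-D3(BJ)/def2-SVP in the gas phase. The low modes come in with a barrier of 20.4 kcal/mol in free energy (low modes after Grimme, 1 atm) above the separated molecules at ωB97M-V/def2-TZVP//B3LYP-D3(BJ)/def2-SVP in the gas phase. The standard state comes in with a barrier of 17.7 kcal/mol in free energy (harmonic, 1 M) above the separated molecules at ωB97M-V/def2-TZVP//B3LYP-D3(BJ)/def2-SVP in the gas phase. Both changes at once give a barrier of 18.5 kcal/mol in free energy (low modes after Grimme, 1 M) above the separated molecules at ωB97M-V/def2-TZVP//B3LYP-D3(BJ)/def2-SVP in the gas phase.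

And the level of theory? On the geometries optimised at B3LYP-D3(BJ)/def2-SVP, the saddle point's and those of the minima on both sides, the barrier in electronic energy above the separated molecules in the gas phase comes to 2.3 kcal/mol at B3LYP-D3(BJ)/def2-SVP, 3.3 kcal/mol at M06-2X/6-31G(d), 6.2 kcal/mol at M06-2X/def2-TZVP, 5.6 kcal/mol at ωB97X-D/6-311+G(d,p) and 5.4 kcal/mol at ωB97M-V/def2-TZVP. Taken one at a time, going from B3LYP-D3(BJ)/def2-SVP to M06-2X/6-31G(d)//B3LYP-D3(BJ)/def2-SVP, in electronic energy in the gas phase, moves the barrier, counted from the separated molecules, by 1.0 kcal/mol: the two values count as about the same. Next, going from B3LYP-D3(BJ)/def2-SVP to M06-2X/def2-TZVP//B3LYP-D3(BJ)/def2-SVP, in electronic energy in the gas phase, raises the barrier, counted from the separated molecules, by 3.9 kcal/mol. Finally, going from B3LYP-D3(BJ)/def2-SVP to ωB97X-D/6-311+G(d,p)//B3LYP-D3(BJ)/def2-SVP, in electronic energy in the gas phase, raises the barrier, counted from the separated molecules, by 3.3 kcal/mol.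

What does a surrounding medium do? At B3LYP-D3(BJ)/def2-SVP, in electronic energy, a conductor-like polarizable continuum model of acetonitrile in place of the gas phase raises the barrier, counted from the separated molecules, by 2.1 kcal/mol, and at B3LYP-D3(BJ)/def2-SVP, in electronic energy, the SMD (solvation model based on density) continuum model of acetonitrile in place of the gas phase raises the barrier, counted from the separated molecules, by 2.1 kcal/mol. For the other solvent, at B3LYP-D3(BJ)/def2-SVP, in electronic energy, a conductor-like polarizable continuum model of toluene in place of the gas phase raises the barrier, counted from the separated molecules, by 1.1 kcal/mol, and at B3LYP-D3(BJ)/def2-SVP, in electronic energy, the SMD (solvation model based on density) continuum model of toluene in place of the gas phase raises the barrier, counted from the separated molecules, by 1.9 kcal/mol.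

Where does the step lead? The path reaches a reaction energy of -85.2 kcal/mol in electronic energy between the minima at the two ends of the path at B3LYP-D3(BJ)/def2-SVP in the gas phase. The step shows a reaction energy of -90.1 kcal/mol in electronic energy between the minima at the two ends of the path at ωB97M-V/def2-TZVP//B3LYP-D3(BJ)/def2-SVP in the gas phase. It also has a reaction energy of -97.2 kcal/mol in electronic energy between the separate, relaxed molecules of the two sides at ωB97M-V/def2-TZVP//B3LYP-D3(BJ)/def2-SVP in the gas phase. The blind forecast of -68.0 kcal/mol for the reaction energy in electronic energy between the separate, relaxed molecules of the two sides at ωB97M-V/def2-TZVP//B3LYP-D3(BJ)/def2-SVP in the gas phase lies 29.2 kcal/mol over the calculated value.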